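`O=[c:3]1[o:5][n:9][c:1](-[c:7]2ccc(-c3cccc(F)c3)cc2)[o:6]1`

On C1 of the five-membered ring sits an aryl group, attached through its carbon C7, and next to C1 in that ring stand N9 and O6: `O=[c:3]1[o:5][n:9][c:1](-[c:7]2ccc(-c3cccc(F)c3)cc2)[o:6]1>>O=[C:3]=[O:5].Fc1cccc(-c2cc[c:7]([N:9]=[C:1]=[O:6])cc2)c1`. As drawn, from left to right, this step is a loss of carbon dioxide from a dioxazolone to an isocyanate (the Lossen type). The ring of the reactant runs C3, O5, N9, C1, O6 and back to C3. C3 is the carbonyl carbon: besides its two ring oxygens, O5 and O6, it bears an exocyclic oxygen, which carries no label. N9 has O5 on one side and C1 on the other, and it bears no substituent of its own. C1 has three neighbours: N9, O6 and C7. The aryl group is a benzene ring joined at C7 to the heterocycle and, at the position opposite C7, to a second benzene ring, which carries a fluorine atom meta to that link. Of the two benzene rings, C7 is the one atom whose bonds change. One bond forms: C7-N9 forms, so the aryl group ends on nitrogen. Three bonds break in the same step: C7-C1 breaks, N9-O5 breaks and C3-O6 breaks. C1-O6 rises to a double bond and O5-C3 rises to a double bond. C3, O5 and the exocyclic oxygen make up carbon dioxide, `O=C=O`, and the other atoms make up the isocyanate `[O:6]=[C:1]=[N:9][c:7]1ccc(-c2cccc(F)c2)cc1`, in which N9 bears the aryl group through the new bond to C7, and C1 has N9 and O6 as its two neighbours.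

In this class one molecule passes through the saddle point; level, geometries and harmonic frequencies: B3LYP-D3(BJ)/def2-SVP, gas phase; both barriers count from the reactant at its lowest located minimum. Added here is the change in zero-point energy, the energy that a molecule's vibrations keep even at absolute zero. A correction of -3.2 kcal/mol leads from 42.1 kcal/mol in electronic energy to 38.9 kcal/mol with zero-point energy. In the 233 reactions counted for this class the median correction is -3.2 kcal/mol, four in five from -3.3 kcal/mol to -3.0 kcal/mol. A margin of 0.2 kcal/mol around the electronic barrier less 3.2 kcal/mol took in at least four in five of these reactions: keep it for a further reaction. Here: 38.9 kcal/mol with the median correction, 38.9 kcal/mol by the calculation: 0.0 kcal/mol apart, inside the margin.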